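On seeing `c1c2-c(c(C(=O)C3CCCC3)c1)conc2-c1ccc(cc1)O[C@H]([C@]([O-:1])(OCC(F)(F)F)[NH2+:4]CCC)C(O)=O.[nH:6]1cccc[c:8]1=[O:5]>>[C@H](Oc1ccc(-c2nocc3c(C(=O)C4CCCC4)ccc-32)cc1)(C(=O)O)[C@]([NH:4]CCC)([OH:1])OCC(F)(F)F.[n:6]1[c:8](cccc1)[OH:5]`, the forecaster thought that a charge-separated adduct would lie very high in energy in the gas phase. The drawing shows a proton relay through 2-pyridone that turns a zwitterionic tetrahedral adduct into the neutral form. The substrate bears on one tetrahedral carbon the negatively charged oxygen O1, the ammonium nitrogen N4 with its propyl chain, the trifluoroethoxy group and a carbon that carries an aryloxy group and a carboxylic acid group. The pyridone partner holds H6 on its ring nitrogen N6 and has O5 as the carbonyl oxygen on C8. Two bonds form, O1-H6 and H4-O5, and two bonds break, N4-H4 and N6-H6. In the products, O1 carries the former H6, N4 is a neutral amine nitrogen and O5 carries the former H4 in the hydroxypyridine form.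

The forecaster reasoned that nothing would screen the neighbouring alkoxide and ammonium centres in the gas phase. The forecaster judged O1 to be a very strong base. It thought that the trifluoroethoxy group and the nearby acid group should temper that basicity only slightly. The forecaster reasoned that removing the charge separation should supply a large driving force, and it concluded that this drive should press the barrier down. The forecaster judged that the cyclic arrangement of the two partners should add little to the barrier. The two proton transfers were thought to be joined in one concerted but asynchronous event. It reasoned that the basicity of O1 should bring H6 across ahead of H4, and that the growing anionic character of O5 should then pull H4 from N4. The forecaster expected the motion at the saddle point to be mainly the transfer of H4 from N4 to O5. It expected N4-H4 at that saddle point to be stretched beyond its normal length, and it expected H4-O5 to remain the longer of the two, with the proton nearer nitrogen.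

Both energies and geometries were produced by OrbMol v2, which is a neural network potential. Barriers count from the minimum on the reactant side, in gas-phase electronic energy; at the start of the path the molecules form one complex. The step has a barrier of 6.5 kcal/mol; the blind forecast of 2.5 kcal/mol for the barrier ended up 4.0 kcal/mol too low. For the two sides of the step the computation yields a -1.2 kcal/mol reaction energy, from one end of the path to the other, with the products still together as one complex. At this level, and between these two complexes, the driving force is smaller than the forecaster expected. The start is one located arrangement of the partners, in one conformer, which need not be the lowest.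

The two bonds that break show N4-H4 of length 1.05 Å in the path's first minimum and an N6-H6 distance of 1.04 Å at the path's start. The two bonds that form show O1-H6 of length 1.00 Å at the end of the path and an H4-O5 distance of 0.99 Å at the path's product end. Around H6 the computed geometry holds an N6-H6 distance of 1.14 Å at the saddle point and an O1-H6 distance of 1.37 Å at the saddle. GFN2-xTB provided the Wiberg bond orders. The bonds to H6 appear as N6-H6 with a bond order of 0.62 at the transition state and O1-H6 with a bond order of 0.26, and the carbon-oxygen bond of the pyridone appears as O5-C8 with a bond order of 1.28. The bonds to H4 appear as N4-H4 with a bond order of 0.33 and H4-O5 with a bond order of 0.54. The guess that H6 would cross ahead of H4 did not hold, as H4 is further across at the saddle point.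

The bond that breaks at H4 comes out with N4-H4 measuring 1.39 Å in the transition structure; the forecast of 1.17 Å for N4-H4 lay 0.22 Å too short. On the side of O5 the optimised structure shows H4-O5 measuring 1.14 Å in the transition structure. The guess of 1.40 Å for H4-O5 turned out 0.26 Å too long. The potential stands in for ωB97M-V with def2-TZVPD. To agree with DFT on like steps, the energy of the saddle point was lowered by three tenths of a kcal/mol. Zero-point energy is not part of the electronic energies, while a hydrogen moves in this step.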